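Let us begin with what we can read off the board. We draw the 3-chlorophenyl member as `Clc1cccc([N:3]=[N+:6]=[N-:5])c1.N#C[C:7](C#N)=[CH2:9]>>N#C[C:7]1(C#N)[N:5]=[N:6][N:3](c2cccc(Cl)c2)[CH2:9]1` and beside it the ethyl member as `CC[N:3]=[N+:6]=[N-:5].N#C[C:7](C#N)=[CH2:9]>>CC[N:3]1[N:6]=[N:5][C:7](C#N)(C#N)[CH2:9]1`. The alkene is the same in both, `[CH2:9]=[C:7](C#N)C#N`, with two cyano groups on C7 and two hydrogens on C9. In each member N3-C9 and N5-C7 are new bonds, C9-C7 drops to a single bond, and a ring of five atoms closes. The one thing we change is the group on N3. It stands directly on an atom that forms a new bond, and C9 is the carbon which that atom meets.

What do these structures lead someone to anticipate? We have a forecaster who saw nothing but the drawings. The forecaster reasoned that a 3-chlorophenyl ring would conjugate with the azide and raise its donor orbital. It also expected the ring to delocalize positive character developing on N3. The forecaster thought that an ethyl group would have no means of doing this. The meta chlorine should reduce that benefit and leave some of it in place. The forecaster argued that bending would cost the aryl azide some conjugation, but it thought this cost would be small. The forecaster concluded that the aryl azide would reach the transition state more easily, and that a definite gap would separate the two barriers.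

The level is ωB97M-V/def2-TZVP//B3LYP-D3(BJ)/def2-SVP in the gas phase, the energies are given in electronic energy and a barrier is counted from the separated molecules, unless something else is named. The blind forecast that the 3-chlorophenyl member would have the lower barrier does not hold: the barrier in electronic energy above the separated molecules at ωB97M-V/def2-TZVP//B3LYP-D3(BJ)/def2-SVP in the gas phase for the ethyl member, 12.1 kcal/mol, is lower than that for the 3-chlorophenyl member, 16.0 kcal/mol. On the size of the gap, the blind forecast of 2.0 kcal/mol for the gap by which the 3-chlorophenyl member would lie below the other, both barriers taken in electronic energy above the separated molecules at ωB97M-V/def2-TZVP//B3LYP-D3(BJ)/def2-SVP in the gas phase, came out 5.9 kcal/mol too large. Stated from one member to the other, the barrier in electronic energy above the separated molecules at ωB97M-V/def2-TZVP//B3LYP-D3(BJ)/def2-SVP in the gas phase of the 3-chlorophenyl member lies 3.9 kcal/mol above that of the ethyl member.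

Now we put the two transition states side by side. By bond order is meant the Wiberg bond order in the IAO basis, at B3LYP-D3(BJ)/def2-SVP. The varied group stands on N3, and we ask about N3-C9 and then about N5-C7. The two members are about the same in the mean share of their change in bond order that the two forming bonds have made, the share of its change in bond order that N3-C9 has made and the share of its change in bond order that N5-C7 has made, all at the transition state. At the transition state of the ethyl member, N5-C7 is less advanced than N3-C9.

How evenly do the two new bonds change in each member? The synchronicity at the transition state of the ethyl member, 0.64, is smaller than that at the transition state of the 3-chlorophenyl member, 0.71. And where do the saddle points sit along the path? The transition state is early in both members.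

Next we move to the far end of the step, the closed ring. There, the reaction energy in electronic energy between the separate, relaxed molecules of the two sides at ωB97M-V/def2-TZVP//B3LYP-D3(BJ)/def2-SVP in the gas phase for the 3-chlorophenyl member, -20.3 kcal/mol, is higher than that for the ethyl member, -22.7 kcal/mol.

We finish with the barriers at the level of the geometries themselves: the barrier in electronic energy above the separated molecules at B3LYP-D3(BJ)/def2-SVP in the gas phase for the ethyl member, 7.4 kcal/mol, is lower than that for the 3-chlorophenyl member, 11.2 kcal/mol.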